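In this ring closure, how far has the single new carbon-carbon bond come by the time the saddle point is reached? The step as drawn is `CO[C:1](=[CH2:9])[CH-:8][N+:2](c1ccccc1F)=[CH2:3]>>CO[C:1]1=[CH:8][N:2](c2ccccc2F)[CH2:3][CH2:9]1`. As drawn, from left to right, this step is a 1,5-electrocyclisation of a C-vinyl azomethine ylide. On the left, C3 is a methylene end double-bonded to N2, the atom with the formal positive charge. N2 also carries the ortho-fluorophenyl group and is joined to C8, the atom with the formal negative charge. C8 is joined to C1, which bears the methoxy group and is double-bonded to C9, the second methylene end. The drawn product, `CO[C:1]1=[CH:8][N:2](c2ccccc2F)[CH2:3][CH2:9]1`, holds a five-membered ring. That ring closes through C3-C9, the one bond drawn as new. In the same step N2-C3 drops to a single bond, C1-C9 drops to a single bond, and C8-C1 rises to a double bond. Throughout what comes next, charges are IAO charges and bond orders are Wiberg bond orders in the IAO basis, at B3LYP-D3(BJ)/def2-SVP. Three questions are then open. How long is C3-C9 at the saddle point? How far have the three neighbouring bonds moved from their drawn orders? Do the charges on the two methylene ends shift as they meet?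

The optimised saddle point has C3-C9 at 2.51 Å at the transition state, set against C3-C9 at 1.54 Å at the product end of the path. C3-C9 has made 30% of its change in bond order at the transition state, and the saddle point is early. Read as bond orders, the optimised structure has C3-C9 with a bond order of 0.40 at the transition state. Around the ring the calculation has C8-C1 with a bond order of 1.40, N2-C3 with a bond order of 1.28 and C1-C9 with a bond order of 1.41. For the end on N2, the charges are C3 with a charge of -0.34 e at the reactant end of the path and then C3 with a charge of -0.26 e at the transition state. For the end on C1, they are C9 with a charge of -0.40 e at the reactant end of the path and then C9 with a charge of -0.38 e at the transition state.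

How high is the climb to this structure, and where does the step end? Unless the sentence names something else, read every energy as electronic energy at ωB97M-V/def2-TZVP on geometries from B3LYP-D3(BJ)/def2-SVP in the gas phase and every barrier as measured from the minimum at the reactant end of the path. The path has a single stage. The calculation gives an 8.0 kcal/mol barrier at ωB97M-V/def2-TZVP//B3LYP-D3(BJ)/def2-SVP in the gas phase, in electronic energy, above the minimum at the reactant end of the path. The step ends with a -49.9 kcal/mol reaction energy at ωB97M-V/def2-TZVP//B3LYP-D3(BJ)/def2-SVP in the gas phase, in electronic energy, between the minima at the two ends of the path.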